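`N#C[C@H](O)[CH2:5][OH:1]>>[H][H].N#C[C@H](O)[CH:5]=[O:1]` is the first reaction. `NC1C[CH2:8][C:11](=O)[CH2:12][C:7]1=O>>NC1C[CH2:8][C:7]1=O.O=[C:11]=[CH2:12]` is the second reaction.

When the cyano diol sheds dihydrogen and the amino diketone sheds ketene, which barrier stands the higher in electronic energy, and how close do the two lie in free energy?

The first reaction starts from a small open chain. A cyano group stands at one end, and its carbon is bound to a carbon that carries a hydroxyl group and one hydrogen; the drawing marks that carbon as a stereocentre. Next along the chain comes C5, the end carbon, which carries two hydrogens, one of them named H5, and the oxygen O1. O1 in turn carries H1. The molecule is a diol with a nitrile at one end: one hydroxyl group sits on the stereocentre and one at C5.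

Four atoms take part in the change: H1, H5, C5 and O1. The bond H1-H5 forms. C5-H5 breaks, and O1-H1 breaks. O1-C5 rises to a double bond. One hydrogen leaves carbon, the other leaves the oxygen bound to that same carbon, and the two end as one molecule of dihydrogen. At the saddle point the reacting atoms form a ring of four atoms, in the order C5, O1, H1, H5.

On the right-hand side stand two things that the left-hand side lacks: a free molecule of dihydrogen and a carbon-oxygen double bond at C5. The alcohol end of the chain has become an aldehyde, and C5 keeps its unnamed hydrogen. The cyano group, the stereocentre and the hydroxyl group on it appear on the right-hand side as they stood on the left.

Counted off the drawing, the diol has five bonds to hydrogen, three on carbon and two on oxygen.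

The second reaction starts from a six-membered carbon ring. Go round it from the ring carbon that bears the amino group. That carbon is bound to the ketone carbon C7, C7 to the methylene C12, C12 to the other ketone carbon C11, C11 to the methylene C8, and C8 to an unlabelled methylene, which is bound to the amino carbon and completes the ring. The two ketone carbons are separated by C12 alone, so the molecule is a cyclic diketone with a one-carbon link between its carbonyl groups and an amino group on the ring carbon next to C7.

Four atoms take part here too: C7, C8, C11 and C12. The bond C8-C7 forms. C12-C7 breaks, and C8-C11 breaks. C12-C11 rises to a double bond. At the saddle point the reacting atoms form a ring of four atoms, in the order C7, C8, C11, C12.

Two carbons of the old ring leave it: C11 with its oxygen and C12 with its two hydrogens. They end as ketene, with C12 as the methylene end and C11 as the carbon that bears the oxygen. What stays is a four-membered ring of the amino carbon, the unlabelled methylene, C8 and C7. C7 keeps its carbonyl oxygen and is now bound to C8 in place of C12. The six-membered diketone has become a cyclobutanone with its amino group on the carbon next to the carbonyl group.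

Counted off the drawing, the diketone has nine bonds to hydrogen, seven on carbon and two on nitrogen, and every one of them is still there on the right-hand side.

The two drawings are alike in their bookkeeping. Each sends one molecule to two. Each has one bond that forms and two that break, and one bond that rises to a double bond. Each has its reacting atoms in a ring of four atoms at the saddle point.

They part in the atoms involved. In the first reaction two of the four reacting atoms are hydrogens, and both bonds that break end at a hydrogen. In the second reaction all four are carbons, and every bond that changes joins carbon to carbon. The new double bond of the first reaction joins carbon to oxygen; that of the second reaction joins carbon to carbon. The first reaction keeps an open chain, while the second reaction takes a six-membered ring to a four-membered ring. The groups differ too: cyano and hydroxyl groups in one drawing, amino and ketone groups in the other. Heavy atoms number six in the diol and nine in the diketone.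

Side by side on the page, in the first reaction a hydrogen is among the atoms whose bonds form or break, in the second reaction none is; both start from one molecule and end as more than one; the two are paired because their electronic barriers lie within 5.0 kcal/mol, their heavy atoms within three, they share no molecule and are not of one class.

No atom in either drawing carries a formal charge.

Each barrier is counted from the minimum at the reactant end of the path; all stand at ωB97M-V/def2-TZVP on geometries from B3LYP-D3(BJ)/def2-SVP in the gas phase.

Temperature 298.15 K; zero-point and thermal terms from a frequency calculation at B3LYP-D3(BJ)/def2-SVP.

The diol that gives up dihydrogen comes up here, then the amino diketone that gives up ketene.

For the first reaction, in kcal/mol: 93.3 in electronic energy, 87.3 with zero-point energy, 87.3 as an enthalpy, 87.3 as a free energy (harmonic, 1 atm), 87.4 as a free energy (low modes after Grimme, 1 M).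

The barrier of the second reaction, kind by kind, in kcal/mol: 92.0 (electronic energy), 88.2 (with zero-point energy), 88.7 (enthalpy), 88.1 (free energy, harmonic, 1 atm), 87.8 (free energy, low modes after Grimme, 1 M).

Each drawing has a single molecule on its left-hand side and two on its right-hand side.

Moving the standard state from 1 atm to 1 M leaves both free-energy barriers as they are: in each reaction one species goes in and one saddle point comes out.

The low modes' treatment after Grimme moves the first reaction's barrier by +0.1 and the second's by -0.3 kcal/mol in the last step, apart from the standard state.

In electronic energy the first reaction's barrier is the higher by 1.3 kcal/mol; in free energy (low modes after Grimme, 1 M) the two lie within 1.0 kcal/mol of each other: the gap has closed to within that mark.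

Zero-point energy changes the first reaction's barrier less the second's by -2.2, the step to enthalpy by -0.5, the step to free energy by +0.6 and the last step by +0.4 kcal/mol: -1.7 kcal/mol in all, from +1.3 kcal/mol in electronic energy to -0.4 kcal/mol in free energy (low modes after Grimme, 1 M); a plus raises the first reaction's barrier against the second's.

No other step moves the gap as far as zero-point energy does; that step leads in 81 of every 100 pairs of this kind (a hydrogen at the changing bonds in one reaction alone; both from one molecule to more than one) drawn as this one is, computed alike, in which one step leads at all; the parts of zero-point energy and of the step to free energy have opposite signs.

With zero-point energy the first reaction's barrier changes by -6.0 and the second reaction's by -3.8 kcal/mol: the lower step, by 2.2 kcal/mol, is the first reaction's.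

In the cyano diol, C5-H5 sits on the end carbon of the chain, the carbon that also bears O1 and stands next to the stereocentre.

Above 2,500 cm-1 the first reaction has five modes in the reactant and three at the saddle point, the second nine and nine; in both the first count equals the number of bonds to hydrogen atoms; the first reaction has two such modes fewer at its saddle point and two bonds to hydrogen that break, C5-H5 and O1-H1; the second reaction has none fewer and none that breaks.

Between the chain of the first reaction and the ring of the second reaction, with the stretches of bonds to hydrogen set against everything else, of the two zero-point steps the modes above 2,500 cm-1 give -10.1 in the first reaction and +0.8 kcal/mol in the second, 10.9 kcal/mol apart, the lower in the first reaction; all other modes together give +4.1 in the first and -4.6 kcal/mol in the second.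

The first reaction carries two hydrogens at its changing bonds, and the zero-point step is the lower where a hydrogen is among the atoms whose bonds form or break, as in 82 of 100 pairs of this kind; here every pair of the kind is counted, whichever step leads, and only the two zero-point steps are compared.

The modes above 2,500 cm-1 are the stretches of the bonds to hydrogen; in the first reaction the two bonds to hydrogen that break have no such stretch at the saddle point, and these stretches' zero-point energy comes off the barrier; the modes above 2,500 cm-1 put 10.9 kcal/mol between the two zero-point steps, and all other modes together take back 8.7 kcal/mol of it.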